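Question: for the cycloaddition of `C=CC=C` with `O=C/C=C/C(F)(F)F`, how high is the barrier, and which numbers can carry that name?

Read the structures as drawn. The diene `[CH2:9]=[CH:2][CH:5]=[CH2:8]` bears only hydrogen on its four carbons, with C9 and C8 as its methylene ends. In the dienophile `O=C/[CH:6]=[CH:4]/C(F)(F)F` the aldehyde group sits on C6 and the trifluoromethyl group on C4, on opposite sides of the double bond. C9-C6 forms and C8-C4 forms. C2-C5 rises to a double bond, while C9-C2, C5-C8 and C6-C4 each drop to a single bond. The product `O=C[C@@H]1CC=CC[C@H]1C(F)(F)F` is a cyclohexene with the two groups on neighbouring saturated carbons. At the transition state the reacting atoms form a ring of six atoms, endo, with the diene s-cis.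

The forecaster reasoned that both groups on the dienophile pull electrons and lower its empty orbital, so that the interaction with the diene should be stronger. It reasoned that turning the diene into its s-cis form would add a cost counted within the climb. The barrier was therefore expected to lie below that of the parent reaction. For the reaction energy the forecaster argued that trading two pi bonds for two sigma bonds should release much energy, and that lost conjugation in the product would trim it.

The convention comes next: the level is ωB97M-V/def2-TZVP//B3LYP-D3(BJ)/def2-SVP in the gas phase and the energies are given in electronic energy, unless something else is named; a barrier is counted from the separated molecules. On that footing the saddle point stands for a 13.4 kcal/mol barrier in electronic energy above the separated molecules at ωB97M-V/def2-TZVP//B3LYP-D3(BJ)/def2-SVP in the gas phase. The blind forecast of 15.5 kcal/mol for the barrier in electronic energy above the separated molecules at ωB97M-V/def2-TZVP//B3LYP-D3(BJ)/def2-SVP in the gas phase came out 2.1 kcal/mol too high. Across the whole step the calculation finds a reaction energy of -49.8 kcal/mol in electronic energy between the separate, relaxed molecules of the two sides at ωB97M-V/def2-TZVP//B3LYP-D3(BJ)/def2-SVP in the gas phase. As to this second quantity, the blind forecast of -38.0 kcal/mol for the reaction energy in electronic energy between the separate, relaxed molecules of the two sides at ωB97M-V/def2-TZVP//B3LYP-D3(BJ)/def2-SVP in the gas phase came out 11.8 kcal/mol too high.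

Now the kind of energy. With the vibrational ground level included one obtains a 15.6 kcal/mol barrier in electronic energy with zero-point energy above the separated molecules at ωB97M-V/def2-TZVP//B3LYP-D3(BJ)/def2-SVP in the gas phase. The thermal terms lead to a 14.5 kcal/mol barrier in enthalpy above the separated molecules at ωB97M-V/def2-TZVP//B3LYP-D3(BJ)/def2-SVP in the gas phase. Then comes a 28.8 kcal/mol barrier in free energy (harmonic, 1 atm) above the separated molecules at ωB97M-V/def2-TZVP//B3LYP-D3(BJ)/def2-SVP in the gas phase. Treating the soft vibrations differently yields a 29.1 kcal/mol barrier in free energy (low modes after Grimme, 1 atm) above the separated molecules at ωB97M-V/def2-TZVP//B3LYP-D3(BJ)/def2-SVP in the gas phase. The standard state of a free energy for dissolved species is a fixed concentration of one mole per litre for every species, in place of a fixed gas pressure. Referred to that state, the same saddle point has a 26.9 kcal/mol barrier in free energy (harmonic, 1 M) above the separated molecules at ωB97M-V/def2-TZVP//B3LYP-D3(BJ)/def2-SVP in the gas phase.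

Last, the starting point of the count. The two partners form a complex on their way to the saddle point, and from there the climb is a 14.3 kcal/mol barrier in electronic energy above the complex of the two partners at ωB97M-V/def2-TZVP//B3LYP-D3(BJ)/def2-SVP in the gas phase. In free energy the same zero goes with an 18.6 kcal/mol barrier in free energy (harmonic, 1 M) above the complex of the two partners at ωB97M-V/def2-TZVP//B3LYP-D3(BJ)/def2-SVP in the gas phase.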